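The case under discussion is `C[C:6]#[CH:1].C[BH:5]C>>C/[CH:6]=[CH:1]/[B:5](C)C`. The forecaster thought of the empty orbital on B5 and of the triple bond facing it. It pictured the two molecules settling into a complex from which the reaction would start. The forecaster reasoned that the two methyl groups on B5 would leave the boron less electron-poor than in the unsubstituted borane. It expected those groups to add to the barrier for that reason. The forecaster argued that the triple bond should be a good donor and that the reorganisation of the bonds should be strongly exothermic. It concluded that these two features would keep the barrier down. The forecaster judged that a strongly downhill step with boron and carbon guiding the process should have an early transition state. It expected the B5-H5 bond to be stretched only moderately from its normal length. It expected the C6-H5 bond to be still long and largely unformed, with the hydrogen transfer trailing the boron-carbon contact.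

What the drawing itself fixes can be stated plainly. C1 carries one hydrogen, C6 carries a methyl group, and B5 carries two methyl groups and H5. Two bonds form, C1-B5 and C6-H5, and one breaks, B5-H5. The product is `C/[CH:6]=[CH:1]/[B:5](C)C`, with B5 on C1 and the former H5 on C6, and the link between C1 and C6 is drawn double there. The step drawn here, read from left to right, is a hydroboration of an alkyne by a free monomeric borane, boron and hydrogen adding to one side over four centres. Partner A is `[CH:1]#[C:6]C`, which bears C1 and C6, and partner B is `C[BH:5]C`, which bears B5 and H5.

The first question for the calculation is what the path looks like between its two ends. The path runs in one stage, through a saddle point with a single imaginary frequency of 359i cm-1. Before any height can be given, the frame of reference has to be named: barriers are counted from the complex of the two partners; unless something else is named they are given in electronic energy, in the gas phase, at ωB97M-V/def2-TZVP//B3LYP-D3(BJ)/def2-SVP. The overall balance of the step is a reaction energy of -45.8 kcal/mol in electronic energy between the minima at the two ends of the path at ωB97M-V/def2-TZVP//B3LYP-D3(BJ)/def2-SVP in the gas phase. For the height of the saddle point, the calculation yields a 6.1 kcal/mol barrier in electronic energy above the complex of the two partners at ωB97M-V/def2-TZVP//B3LYP-D3(BJ)/def2-SVP in the gas phase. The blind forecast of 9.0 kcal/mol for the barrier in electronic energy above the complex of the two partners at ωB97M-V/def2-TZVP//B3LYP-D3(BJ)/def2-SVP in the gas phase lies 2.9 kcal/mol over the calculated value.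

The saddle point can also be viewed from the side of each partner. Deforming the two molecules to their shapes at that point costs energy on each side: the electronic distortion energy of partner B at B3LYP-D3(BJ)/def2-SVP in the gas phase, 20.7 kcal/mol, is larger than that of partner A, 7.8 kcal/mol. Opposite these terms stands an electronic interaction energy of -27.7 kcal/mol between the two distorted partners at the transition state at B3LYP-D3(BJ)/def2-SVP in the gas phase. Of the two possible pairings of frontier orbitals, the gap from the HOMO of partner B to the LUMO of partner A at B3LYP-D3(BJ)/def2-SVP, 9.6 eV, is larger than the gap from the HOMO of partner A to the LUMO of partner B at B3LYP-D3(BJ)/def2-SVP, 6.6 eV.

Geometry comes next, beginning with the contact that H5 makes to C6. The finished bond has a C6-H5 distance of 1.10 Å at the product end of the path, and the optimised saddle point has a C6-H5 distance of 1.84 Å at the transition state. The forecast of 1.75 Å for C6-H5 is 0.09 Å shorter than the calculated value and counts as a hit. The bond that breaks opens the path with a B5-H5 distance of 1.22 Å at the reactant end of the path and shows a B5-H5 distance of 1.25 Å at the transition state at the saddle point. The forecast of 1.35 Å for B5-H5 is 0.10 Å longer than the calculated value and counts as a hit. The new boron-carbon bond shows a C1-B5 distance of 1.75 Å and a C1-B5 distance of 1.56 Å at the product end of the path.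

How far each bond has changed is a matter of electronic structure, and here by bond order is meant the Wiberg bond order in the IAO basis, by charge the IAO charge, at B3LYP-D3(BJ)/def2-SVP. Charge passes between the partners: partner A has given up 0.25 e of charge at the transition state, and partner B has taken up 0.25 e of charge at the transition state. The saddle point carries a bond order of 0.58 for C1-B5 at the transition state, a bond order of 0.13 for C6-H5 and a bond order of 0.76 for B5-H5. Between the two carbons the structure shows a bond order of 2.27 for C1-C6. Measured against the whole path, C1-B5 has made 51% of its change in bond order, C6-H5 has made 14% of its change in bond order, and B5-H5 has made 22% of its change in bond order. The balance among these bonds is expressed by a synchronicity of 0.61 at the transition state. The imaginary mode is carried by stretching in these proportions: of the stretching of the three forming and breaking bonds in the imaginary mode, C6-H5 makes up 87%, and of the stretching of the three forming and breaking bonds in the imaginary mode, C1-B5 makes up 11%. On average the three forming and breaking bonds stand at 29% of their change in bond order at the transition state. As to the position of the saddle point along the path, the blind forecast that the transition state would be early holds: this is an early transition state.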